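In `CC(C)[N:3]1[CH2:7][CH2:6][C:4]1=O>>CC(C)[N:3]=[C:4]=O.[CH2:7]=[CH2:6]`, the bonds that break are C6-C4 and C7-N3, and C6-C7 and N3-C4 each rise to a double bond. As drawn, from left to right, this step is a [2+2] cycloreversion of a beta-lactam to an alkene and an isocyanate. The reactant `CC(C)[N:3]1[CH2:7][CH2:6][C:4]1=O` is a four-membered ring of N3, C4, C6 and C7. N3 bears an isopropyl group and is bonded to C4 and C7. C4 is the carbonyl carbon, with its oxygen outside the ring and C6 as its other ring neighbour. C6 and C7 are methylene carbons joined to each other. The new molecules are ethene `[CH2:7]=[CH2:6]`, in which C6 and C7 each bear two hydrogens and share a double bond, and the isocyanate `CC(C)[N:3]=[C:4]=O`, in which C4 bears double bonds to N3 and to oxygen. Counted from the reactant at its lowest located minimum: electronic energies, gas phase, geometries from B3LYP-D3(BJ)/def2-SVP throughout. Between B3LYP-D3(BJ)/def2-SVP and B3LYP-D3(BJ)/def2-TZVP this step's barrier moves by -4.7 kcal/mol: from 58.4 kcal/mol to 53.7 kcal/mol. Over 43 steps of the class, computed alike, that change has a median of -4.8 kcal/mol; its middle eight tenths run from -5.3 kcal/mol to -4.2 kcal/mol: this step lies inside that span. A next step of this class computed alike: its barrier at B3LYP-D3(BJ)/def2-SVP plus the class's median, give or take 0.6 kcal/mol, is what to expect at B3LYP-D3(BJ)/def2-TZVP: it held in eight of ten or more of these steps. This step's own barriers, 58.4 kcal/mol at B3LYP-D3(BJ)/def2-SVP and 53.7 kcal/mol at B3LYP-D3(BJ)/def2-TZVP, differ by 4.7 kcal/mol; adding the median gives 53.6 kcal/mol and leaves 0.1 kcal/mol: within the allowance. This step is one of the 43 steps counted.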